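The nitro member: `C[C:7]1=[C:6]([N+](=O)[O-])[CH2:9][S:1](=O)(=O)[CH2:8]1>>C[C:7]([C:6]([N+](=O)[O-])=[CH2:9])=[CH2:8].O=[S:1]=O`. The fluoro member: `C[C:7]1=[C:6](F)[CH2:9][S:1](=O)(=O)[CH2:8]1>>C[C:7]([C:6](F)=[CH2:9])=[CH2:8].O=[S:1]=O`. The pair shown is made of two reactions of a single class: from left to right as drawn, a cheletropic loss of sulfur dioxide from a 3-sulfolene to a diene each time.

The one change between the two is the group on C6: the nitro member has a nitro group there, the fluoro member a fluorine atom. Each left-hand side is one molecule, a five-membered ring. In it S1 carries two oxygen atoms and is bonded to C9 and C8, and C6 and C7 share the ring's double bond. Each right-hand side is two molecules: sulfur dioxide, made of S1 and its two oxygen atoms, and an open-chain diene with the carbons C9, C6, C7 and C8 in a row. In both members C9-S1 and C8-S1 break, and the ring is gone. C9-C6 rises to a double bond, C7-C8 rises to a double bond, and C6-C7 drops to a single bond. The changed group sits on C6 on both sides, an atom whose bonds change. On the left-hand side C6 is next to C9, one of the two carbons bonded to S1, and is joined to C8 through C7. On the right-hand side C6 is an inner carbon of the diene, double-bonded to C9 and single-bonded to C7, and S1 belongs to the other molecule.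

The reaction energies compared come from the single level B3LYP-D3(BJ)/def2-SVP, for the gas phase; structures are not part of the comparison: reactants and products are those of B3LYP-D3(BJ)/def2-SVP, and so are the harmonic frequencies; for both members the reaction energy is taken between the separate, relaxed molecules of the two sides, right-hand side less left-hand side; which member has the lower, that is the more negative, reaction energy is said only for differences above 1.0 kcal/mol; free energy is meant at 298.15 K, with each molecule as an ideal gas at 1 atm; both reactions split one molecule into two; the entropy gained with the new free motion enters only the free energy, with a minus sign. The nitro member has a reaction energy of 9.7 kcal/mol in electronic energy, the fluoro member one of 5.1 kcal/mol; the fluoro member's reaction energy is the lower of the two, by 4.6 kcal/mol. In free energy the nitro member shows a reaction energy of -5.7 kcal/mol, the fluoro member one of -10.8 kcal/mol; the fluoro member's reaction energy is the lower of the two, by 5.1 kcal/mol. The fluoro member's reaction energy less the nitro member's equals the energy of an exchange on paper, in which the fluoro member's reaction runs forwards and the nitro member's backwards. The step from electronic energy to free energy changes the reaction energy of the nitro member by -15.4 kcal/mol and that of the fluoro member by -15.9 kcal/mol; the difference reads -4.6 kcal/mol in electronic energy and -5.1 kcal/mol in free energy and so changes by 0.5 kcal/mol. The count for this class covers 365 pairs built from 285 reactions: a reaction energy shifts by 16.4 kcal/mol in the median, a difference by 0.4 kcal/mol (sizes only); eight in ten differences change by 0.8 kcal/mol at most; 269 pairs can be ranked in electronic energy, and in free energy the ranking is unchanged in 248, reversed in none and lost, as too close, in 21; this pair is part of that count. For one more pair from the class, the difference in electronic energy serves as the estimate in free energy, to within 0.8 kcal/mol eight times out of ten; the ranking is kept in 248 of 269 ranked pairs; one reaction energy alone shifts by 16.4 kcal/mol in the median, at least double the 0.4 kcal/mol of a difference; the counts compare one setting with the other and give no verdict on the harmonic treatment. Held against that rule, this pair's difference changes by 0.5 kcal/mol, within the rule's 0.8 kcal/mol; in electronic energy as in free energy, the lower reaction energy belongs to the fluoro member.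

How often such an estimate holds was counted on some computed cases of the class; for further cases it may hold less often.

On the same geometries the more reliable ωB97M-V/def2-TZVP gives electronic reaction energies of +19.0 kcal/mol for the nitro member and +15.1 kcal/mol for the fluoro member. In free energy that makes +3.6 kcal/mol for the nitro member, which is uphill, not downhill.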